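What did the forecaster have to go on? It had the two drawn molecules, the drawn product, the list of bonds that change, and the name of the method. It had no energy, no distance and no bond order. The whole reaction reads `C[CH:6]=[C:1]=O.C/[CH:9]=[N:3]\N>>C[C@@H:6]1[C:1](=O)[N:3](N)[C@@H:9]1C`, and partner A is `C[CH:6]=[C:1]=O`, which bears C1 and C6, and partner B is `C/[CH:9]=[N:3]\N`, which bears N3 and C9. From the drawing alone, N3-C1 forms and C9-C6 forms, so a ring of four atoms closes. Inside that ring, C6-C1 drops to a single bond and C9-N3 drops to a single bond. In the product, N3 still carries its amino group, while C6 and C9 each carry a methyl group.

How did the reasoning run from there? The forecaster pictured C1 as the electrophilic site of the ketene. It reasoned that N3 should be a good nucleophile, since the neighbouring amino group could push electron density toward it. The forecaster expected N3 to come closest to C1, near the length of a stretched single bond. It expected C6 and C9 to stand much wider apart at that point. The forecaster judged the two partners to be well matched as giver and taker of electrons. It reasoned that the amino group should steady the positive charge growing on N3, and that the oxygen of the ketene should absorb the negative charge building at C6. The barrier was therefore expected to be easy to cross from the complex. The forecaster concluded that such an uneven pair of contacts would give a central transition state overall.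

What has to be known to begin with? The geometry of the saddle point, bond by bond. The optimised structure has N3-C1 measuring 1.65 Å at the transition state. For this contact, the forecast of 1.75 Å for N3-C1 came out 0.10 Å too long, which counts as a hit. And the carbon-carbon contact across the ring? There the same structure shows C9-C6 measuring 2.52 Å. The forecast of 2.45 Å for C9-C6 came out 0.07 Å too short, which counts as a hit.

A distance alone does not tell how much bonding there is, which calls for a definition: the bond orders are of Wiberg's kind, in the IAO basis and the charges are IAO charges, at B3LYP-D3(BJ)/def2-SVP. On that scale N3-C1 has made 55% of its change in bond order at the transition state, and C9-C6 has made 29% of its change in bond order. Averaged over both, the two forming bonds have made 42% of their change in bond order on average. On the position of the saddle point along the way, the blind forecast that the transition state would be central holds: the saddle point is central.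

Does charge pass between the two molecules? In the calculation, partner B has given up 0.20 e of charge at the transition state.

How high is the climb? An energy needs its convention stated beforehand: what follows is electronic energy at ωB97M-V/def2-TZVP on geometries from B3LYP-D3(BJ)/def2-SVP in the gas phase wherever nothing else is named, with each barrier counted from the complex of the two partners. The computed path has a barrier in electronic energy above the complex of the two partners at ωB97M-V/def2-TZVP//B3LYP-D3(BJ)/def2-SVP in the gas phase that comes to 32.4 kcal/mol. As to its height, the blind forecast of 14.0 kcal/mol for the barrier in electronic energy above the complex of the two partners at ωB97M-V/def2-TZVP//B3LYP-D3(BJ)/def2-SVP in the gas phase came out 18.4 kcal/mol too low.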